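Look with me at what sits on and next to the reacting atoms in this reaction: `CC(C)(C)/[CH:6]=[C:3](\F)[CH+][CH:8]=[CH2:5]>>CC(C)(C)[C@H:6]1[CH2:5][CH+:8]C=[C:3]1F`. As drawn, from left to right, this step is a 4 pi electrocyclic ring closure of a pentadienyl cation.

What does the reactant carry? It has a backbone of five carbons, and you can read it from one end to the other. C5 is a bare methylene end, with two hydrogens and no other group. C5 is double-bonded to C8, which holds one hydrogen. C8 is joined to an unlabelled carbon with one hydrogen, and that central carbon bears the positive charge as drawn. Next along comes C3, which carries the fluorine. C3 is double-bonded to C6, and C6 holds one hydrogen and the tert-butyl group. Across the C3-C6 double bond, the drawing places the tert-butyl group on the same side as the fluorine and on the opposite side from the central carbon. The two ends of the backbone are therefore C5 and C6: one has two hydrogens, the other the tert-butyl group, and the fluorine stands on the carbon next to C6.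

Which bonds change? C5-C6 forms, joining the two ends of the backbone. C5-C8 drops to a single bond, and C3-C6 drops to a single bond.

What is new in the product? A five-membered carbon ring, closed by C5-C6. C5 is now a ring methylene, C6 is a stereocentre bearing the tert-butyl group and one hydrogen, C8 carries the positive charge as drawn, and a double bond joins C3, with its fluorine, to the formerly central carbon.

Gas phase, electronic energies, barriers from the reactant at its lowest located minimum; the geometries come from B3LYP-D3(BJ)/def2-SVP. The barrier of this step: 15.3 kcal/mol at B3LYP/def2-SVP; 12.6 kcal/mol at B3LYP-D3(BJ)/def2-SVP; the move, -2.7 kcal/mol. In its class, 188 steps computed alike, the same change comes to -1.3 kcal/mol in the median and to between -2.4 kcal/mol and -0.2 kcal/mol in eight of ten: this step lies under the lower end of that span. A next step of this class computed alike: its barrier at B3LYP/def2-SVP plus the class's median, give or take 1.1 kcal/mol, is what to expect at B3LYP-D3(BJ)/def2-SVP: it held in eight of ten or more of these steps. For this step the sum is 14.0 kcal/mol and the barrier at B3LYP-D3(BJ)/def2-SVP 12.6 kcal/mol: 1.4 kcal/mol apart, outside the allowance; with nothing added the two barriers lie 2.7 kcal/mol apart; this step is one of the 188 steps counted.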